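Student: In `C[c:1]1[cH:5][nH][cH:8][c:4]1N`, where along the path does the ring closure to `CC1=C(N)C2NC12` reach its top, and how high is that top?

Tutor: Let us begin with what the drawings show. The reactant is a five-membered ring with one nitrogen that bears a hydrogen. C8 and C5 are the two ring carbons joined to that nitrogen, and each carries one hydrogen. C1 carries the methyl group and C4 carries the amino group; C1 is joined to C5, and C4 is joined to C8. With labels the step is `C[c:1]1[c:4](N)[cH:8][nH][cH:5]1>>C[C:1]1=[C:4](N)[CH:8]2N[CH:5]12`. One bond forms and none breaks: C8-C5 closes across the nitrogen. In the product the nitrogen, C8 and C5 make a three-membered ring, and this ring shares an edge with a four-membered ring of carbons. C4-C1 is drawn as the double bond of that four-membered ring, and the methyl and amino groups stay on its two ends.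

What would one make of this from the structures alone? The forecaster reasoned that the ring would give up all of its cyclic delocalisation on the way. It thought that the fused small rings of the product would be costly as well. The forecaster argued that the methyl and amino groups would give no help, since it judged them not conjugated with the new bond. From all this it expected a product lying high above the reactant and a barrier higher still. The forecaster inferred that the transition state should then come late. It also pictured one continuous motion over one saddle, so the path should run in one stage.

Now we walk the path, and for that two conventions are needed. For the energies, the level is B3LYP-D3(BJ)/def2-SVP in the gas phase and the energies are given in electronic energy, unless something else is named; a barrier is counted from the minimum at the reactant end of the path. For the bonds, bond orders are Wiberg bond orders in the IAO basis.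

Look at the distance between the two carbons next to nitrogen at the start of the stretch: 4% into the stretch of the path in which the bonds change, the electronic energy at B3LYP-D3(BJ)/def2-SVP in the gas phase stands at 96.8 kcal/mol above the minimum at the reactant end of the path; C8-C5 is 2.12 Å long (bond order 0.24). The top of the path is the next thing to find. For it the calculation gives a barrier in electronic energy above the minimum at the reactant end of the path at B3LYP-D3(BJ)/def2-SVP in the gas phase that comes to 99.9 kcal/mol. A single-point check on the same geometries yields a barrier in electronic energy above the minimum at the reactant end of the path at ωB97M-V/def2-TZVP//B3LYP-D3(BJ)/def2-SVP in the gas phase that comes to 98.0 kcal/mol. On the height, the blind forecast of 72.0 kcal/mol for the barrier in electronic energy above the minimum at the reactant end of the path at B3LYP-D3(BJ)/def2-SVP in the gas phase came out 27.9 kcal/mol too low.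

Where does this top lie among the bond changes? The transition state comes at 24% of the stretch of the path in which the bonds change. As to its character, the blind forecast that the transition state would be late does not hold: judged by how far the bond changes have come, the transition state is central.

Beyond the top, keep watching the same pair of carbons until the stretch is all but over: 97% into the stretch of the path in which the bonds change, the electronic energy at B3LYP-D3(BJ)/def2-SVP in the gas phase stands at 77.8 kcal/mol above the minimum at the reactant end of the path; C8-C5 is 1.58 Å long (bond order 0.92). What remains is the shape of the whole path. The blind forecast that the path would run in one stage holds: the path has a single stage.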